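Start with what the forecaster could see, and what it could not. It saw the two structures, the bonds that change, the level, the medium and the question. It saw no number of the calculation. You are in the same position now, so here is the reaction as drawn: `C[O:1][CH:3](O)[CH2:8][N:9](C)O>>C[O:1][CH2:8][CH:3](O)[N:9](C)O`.

Read it with me. On the left, C3 carries the methoxy oxygen O1 and a hydroxyl group. C8 is a methylene carbon bonded to C3 and to N9, and N9 carries a methyl group and a hydroxyl group. On the right, O1 sits on C8, N9 sits on C3, and the hydroxyl group is still on C3. Four bonds change: C3-N9 forms, C8-O1 forms, C3-O1 breaks and C8-N9 breaks.

What would you reason from that? The forecaster reasoned that O1 and N9 would trade places across the two carbons in a single event. It reasoned that both carbons would have to take on partial positive character at the same moment. The forecaster judged that such a double shift would be costly. The forecaster thought the hydroxyl group on C3 and the lone pair on N9 would ease this only a little. The forecaster inferred its barrier from that cost.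

And the bonds on C3? The forecaster assumed they would be partly made and partly broken at the saddle point. The forecaster reasoned that C3-O1 should be the shorter of the pair, since carbon-oxygen bonds should be shorter than carbon-nitrogen bonds at comparable progress. The forecaster argued that the bonding on the two sides would be nearly symmetric, so the energy change should be small. The forecaster concluded that the transition state would be central.

Now open the calculation. What sort of point are we looking at? The saddle point has a single imaginary frequency of 752i cm-1, and the path runs in one stage.

Take the forming bond on C3. The optimised structure has a C3-N9 distance of 2.45 Å at the transition state. The forecast of 2.05 Å for C3-N9 came out 0.40 Å too short. That bond ends with a C3-N9 distance of 1.46 Å at the product end of the path.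

Now the breaking bond on the same carbon. It starts with a C3-O1 distance of 1.41 Å at the reactant end of the path and reaches a C3-O1 distance of 2.06 Å at the transition state. The forecast of 1.95 Å for C3-O1 came out 0.11 Å too short, which counts as a hit.

What happens on C8, then? The bond to N9 begins with a C8-N9 distance of 1.46 Å at the reactant end of the path and reaches a C8-N9 distance of 2.12 Å at the transition state. The bond to O1 has a C8-O1 distance of 1.81 Å on its way to a C8-O1 distance of 1.40 Å at the product end of the path. C8-O1 at the transition state, 1.81 Å, is shorter than C3-O1, 2.06 Å.

You can see the motion itself in the imaginary mode. C8-O1 makes up 46% of the stretching of the four forming and breaking bonds in the imaginary mode, and C8-N9 makes up 38% of the stretching of the four forming and breaking bonds in the imaginary mode. C3-N9 makes up 8% of the stretching of the four forming and breaking bonds in the imaginary mode, and C3-O1 makes up 8% of the stretching of the four forming and breaking bonds in the imaginary mode.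

How far has each bond come? Charges are IAO charges and bond orders are Wiberg bond orders in the IAO basis. The bond order of C3-N9 at the transition state, 0.17, is smaller than that of C8-O1, 0.46. The two breaking bonds show C3-O1 with a bond order of 0.27 at the transition state and C8-N9 with a bond order of 0.32. Put those on a common scale. C3-N9 has covered 14% of the way to its product bond order, and C8-O1 has covered 45% of the way to its product bond order. C3-O1 has covered 74% of the way to its product bond order, and C8-N9 has covered 69% of the way to its product bond order. The four forming and breaking bonds have made 51% of their change in bond order on average. The blind forecast that the transition state would be central holds: the transition state is central.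

What about the sequence? Along the path C3-N9 lags behind C3-O1, and along the path C8-N9 changes before C3-N9. Along the path C8-O1 lags behind C3-O1.

That leaves the energies. Some bookkeeping comes before them: unless something else is named, an energy here is an electronic energy at B3LYP-D3(BJ)/def2-SVP in the gas phase, and a barrier is counted from the minimum at the reactant end of the path. The balance between the two ends comes to a 1.0 kcal/mol reaction energy in electronic energy between the minima at the two ends of the path at B3LYP-D3(BJ)/def2-SVP in the gas phase.

How high is the climb? The calculation gives a barrier in electronic energy above the minimum at the reactant end of the path at M06-2X/def2-TZVP//B3LYP-D3(BJ)/def2-SVP in the gas phase that comes to 98.2 kcal/mol. Alongside that stands a barrier in electronic energy above the minimum at the reactant end of the path at ωB97M-V/def2-TZVP//B3LYP-D3(BJ)/def2-SVP in the gas phase that comes to 94.4 kcal/mol. The third figure is a barrier in electronic energy above the minimum at the reactant end of the path at B3LYP-D3(BJ)/def2-SVP in the gas phase that comes to 86.2 kcal/mol. The blind forecast of 52.0 kcal/mol for the barrier in electronic energy above the minimum at the reactant end of the path at B3LYP-D3(BJ)/def2-SVP in the gas phase came out 34.2 kcal/mol too low.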